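Look first at what the forecaster had in front of it, and at what it lacked. It saw the structures, the bonds that change, the level, the medium and the question; it saw no number of the calculation. You see the same drawing: `c1([C:1](=[CH2:4])[c:3]2ccc(s2)C(=O)O)c(cc2c(c1)C(C)(C)CCC2(C)C)C.C[N:9](C)[CH2:2]>>C1(C)(CCC(C)(c2c1cc(c(C)c2)[C:1]([c:3]1sc(cc1)C(=O)O)[CH2:4][CH2:2][N:9](C)C)C)C`. The step is an attack of a carbon radical at the methylene end of a vinyl arene.

What can you read off it yourself? In the substrate, C1 is joined by a double bond to the methylene carbon C4. C1 also bears two rings: a sulfur ring, attached through C3 and carrying the carboxylic acid group, and a benzene ring with a methyl group next to the point of attachment. The dimethylaminomethyl radical has its unpaired electron on C2, and C2 is bonded to N9. In the product, C4-C2 is the new bond, C4-C1 falls to a single bond, and the unpaired electron sits on C1.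

So how far apart should C4 and C2 be at the transition state, and how high should the barrier be? The forecaster reasoned that the nitrogen lone pair makes this radical strongly nucleophilic. It expected the open methylene at C4 to offer little resistance to attack. The forecaster thought the sulfur ring with its acid group should act as an acceptor and favour polar charge transfer from the radical. It expected that ring to spread the developing spin well and to keep the step clearly exothermic. The forecaster concluded that the transition state should be early, with a long forming bond. For the barrier, the forecaster reasoned that the bound partners should give up some dispersion contact in the ordered approach. It expected free energy to add to the barrier because soft modes of the bound pair should stiffen at the saddle point. Counting from the bound pair should avoid the penalty of bringing two molecules together.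

Now you can turn to the calculation. From here on, barriers start from the complex of both partners, in gas-phase free energy (1 atm, 298 K, low modes treated after Grimme). The energies and geometries were taken from a neural network potential, OrbMol v2.

What about the new bond? The optimised transition state has C4-C2 at 2.35 Å at the transition state. The forecast of 2.35 Å for C4-C2 proved right to the printed digit. The product structure has a C4-C2 length of 1.55 Å at the product end.

And the former double bond? Set the three pictures side by side: the reactant has C4-C1 at 1.33 Å at the path's reactant end, the transition state C4-C1 measuring 1.37 Å at the transition state, and the product C4-C1 measuring 1.50 Å at the product end of the path.

What do the neighbouring bonds show? For the link to the sulfur ring, the reactant has a C1-C3 distance of 1.47 Å at the reactant end, the transition state C1-C3 measuring 1.45 Å in the transition structure, and the product C1-C3 measuring 1.38 Å at the product end of the path. On the radical's side, the reactant has N9-C2 of length 1.37 Å at the reactant end of the path, the transition state N9-C2 measuring 1.37 Å at the saddle point, and the product N9-C2 measuring 1.45 Å at the product end of the path.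

Now the energies. For the step as a whole, the calculation arrives at a reaction energy that comes to -22.7 kcal/mol from the first minimum to the last. And how high is the climb? This addition carries a 6.0 kcal/mol barrier. The blind guess of 6.0 kcal/mol for the barrier proved right to the printed digit. Only one starting arrangement and conformer of the partners was followed. The potential approximates ωB97M-V/def2-TZVPD.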